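Let us put the step on the board and read it as drawn: `[CH:2]#[N+:6][NH-:4].COC(C[C:9]#[CH:8])OC>>COC(C[c:9]1[nH:4][n:6][cH:2][cH:8]1)OC`. In the first molecule, C2 carries one hydrogen and is triply bonded to the positively charged N6. N6 is also bonded to N4, the negatively charged end, which carries a hydrogen too. Neither end of this molecule has any other substituent. In the second molecule, C8 is the terminal alkyne carbon with its hydrogen. C9 carries a methylene group, and that methylene leads on to a carbon with two methoxy groups. The drawing tells us that C2-C8 forms and that N4-C9 forms, so the reacting atoms close a ring of five. The product has the methylene arm on the ring carbon beside the nitrogen that bears hydrogen.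

The step drawn here, read from left to right, is a 1,3-dipolar cycloaddition of a nitrile imine to an alkyne.

Before any numbers, we can follow a forecaster who saw only these structures. The forecaster reasoned that this unsubstituted dipole is small and unusually reactive. The forecaster judged the alkyne to be essentially unactivated. It still expected only a minimal distortion penalty from the linear alkyne. The forecaster concluded that these points should keep the barrier down. For the overall change, the forecaster reasoned that two pi bonds become two sigma bonds. It also expected the energy to go down further as the high-energy dipole is consumed and the new ring gains stabilization.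

Now we fix our terms. The setting, unless another is named: electronic energy, ωB97M-V/def2-TZVP//B3LYP-D3(BJ)/def2-SVP, the gas phase, with a barrier measured from the separated molecules.

For the climb, the calculation arrives at a barrier of 8.8 kcal/mol at ωB97M-V/def2-TZVP//B3LYP-D3(BJ)/def2-SVP in the gas phase, in electronic energy, above the separated molecules. The blind forecast of 9.0 kcal/mol for the barrier in electronic energy above the separated molecules at ωB97M-V/def2-TZVP//B3LYP-D3(BJ)/def2-SVP in the gas phase turned out 0.2 kcal/mol too high, which counts as a hit.

Next we leave the structures alone and change the method. Keeping the structures of the saddle point and of the minima on both sides as B3LYP-D3(BJ)/def2-SVP gave them, the barrier in electronic energy above the separated molecules in the gas phase is 4.5 kcal/mol at B3LYP-D3(BJ)/def2-SVP, 8.0 kcal/mol at B3LYP-D3(BJ)/def2-TZVP, 9.8 kcal/mol at M06-2X/def2-TZVP, 7.1 kcal/mol at PBE0-D3(BJ)/def2-TZVP and 8.8 kcal/mol at ωB97M-V/def2-TZVP.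

We can take each of these against the reference that supplied the geometries. For the larger basis alone, going from B3LYP-D3(BJ)/def2-SVP to B3LYP-D3(BJ)/def2-TZVP//B3LYP-D3(BJ)/def2-SVP, in electronic energy in the gas phase, raises the barrier, counted from the separated molecules, by 3.5 kcal/mol. With a change of functional as well, going from B3LYP-D3(BJ)/def2-SVP to PBE0-D3(BJ)/def2-TZVP//B3LYP-D3(BJ)/def2-SVP, in electronic energy in the gas phase, raises the barrier, counted from the separated molecules, by 2.6 kcal/mol. The last comparison on our board is this: going from B3LYP-D3(BJ)/def2-SVP to M06-2X/def2-TZVP//B3LYP-D3(BJ)/def2-SVP, in electronic energy in the gas phase, raises the barrier, counted from the separated molecules, by 5.3 kcal/mol.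

That leaves the question of where the step leads.

The step ends with a -106.7 kcal/mol reaction energy at ωB97M-V/def2-TZVP//B3LYP-D3(BJ)/def2-SVP in the gas phase, in electronic energy, between the minima at the two ends of the path. The step shows a -103.6 kcal/mol reaction energy at B3LYP-D3(BJ)/def2-SVP in the gas phase, in electronic energy, between the minima at the two ends of the path. The calculation also has a -113.5 kcal/mol reaction energy at ωB97M-V/def2-TZVP//B3LYP-D3(BJ)/def2-SVP in the gas phase, in electronic energy, between the separate, relaxed molecules of the two sides. The blind forecast of -84.0 kcal/mol for the reaction energy in electronic energy between the separate, relaxed molecules of the two sides at ωB97M-V/def2-TZVP//B3LYP-D3(BJ)/def2-SVP in the gas phase turned out 29.5 kcal/mol too high.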